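Which bonds change in this step, and what barrier does the calculation give for it? In `CC(C)C[C:5]([C:10](C)=[O:4])=[C:1]=[O:8].[CH2:7]=[O:9]>>CC(C)C[C:5]1=[C:10](C)[O:4][CH2:7][O:9][C:1]1=[O:8]`, C5 of the alpha-oxoketene bears an isobutyl group and the acetyl carbon C10, which carries a methyl group and the carbonyl oxygen O4, while C1 stands between C5 and O8. The partner is formaldehyde, whose carbon C7 bears two hydrogens and is double-bonded to O9. The step drawn here, read from left to right, is a [4+2] cycloaddition of an alpha-oxoketene with a carbonyl compound to a 1,3-dioxin-4-one. Two bonds form: O4-C7 joins the acetyl oxygen to the formaldehyde carbon, and C1-O9 joins the ketene carbon C1 to the formaldehyde oxygen. C10-C5 rises to a double bond, while O4-C10, C5-C1 and C7-O9 each drop to a single bond. In the product `CC(C)C[C:5]1=[C:10](C)[O:4][CH2:7][O:9][C:1]1=[O:8]`, C7 is a methylene carbon between O4 and O9, and a six-membered ring closes through C5, C10, O4, C7, O9 and C1. All barriers rest on electronic energies from B3LYP-D3(BJ)/def2-SVP; the geometries are those optimised in the gas phase, and a solvent model enters by single-point energies on them; the zero of every barrier is the separated molecules. For this step the calculation gives a barrier of 2.2 kcal/mol in the gas phase and of 4.7 kcal/mol in a conductor-like polarizable continuum model of acetonitrile: the change of medium shifts the barrier by +2.5 kcal/mol. With 86 steps of this class counted, the same change of medium shifts the barrier by +2.6 kcal/mol in the median, and by +1.2 kcal/mol to +3.4 kcal/mol in eight of ten; this step, itself counted, lies within that span. Should a further step of the class come up, the barrier in the gas phase plus 2.6 kcal/mol serves as the estimate of the one in the conductor-like model of acetonitrile; the margin on that is 1.4 kcal/mol, the span's greatest distance from the median; what the margin covers is the shift's spread among the counted steps, not a model's error; at 1.4 kcal/mol the margin is over half of the median's 2.6 kcal/mol: the rule says which way the barrier shifts rather than how far. This step's barrier by the rule is 2.2 kcal/mol plus 2.6 kcal/mol, which is 4.8 kcal/mol; computed in the conductor-like model of acetonitrile, the barrier is 4.7 kcal/mol; the gap, 0.1 kcal/mol, lies inside the margin; with nothing added the gap would be 2.5 kcal/mol.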